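You asked which groups sit next to the metal, and they come first. The ruthenium hydride complex and the acyl pyrrole ketone appear here: `O=C(c1ccc2ccccc2c1)n1ccc2c1CCC[C:4]2=[O:3].[RuH:1]<-1<-2<-3<-4<-56(<-[NH:6](C)CC[O]6)<-[cH]6[c]1([cH]2[cH]5[c]4([cH]36)C(C)C)C>>O=C(c1ccc2ccccc2c1)n1ccc2c1CCC[C@@H:4]2[OH:3].[Ru:1]<-1<-2<-3<-4<-56([O]CC[N:6]6C)<-[cH]6[cH]5[c]1(C(C)C)[cH]4[cH]2[c]36C`. The ligands of Ru1 at the start include cymene and an amino alkoxide. The amino alkoxide closes a five-membered ring with Ru1 through N6, which bears a methyl group and the proton H6, and Ru1 also carries the hydride H1. In the ketone, C4 bonds to O3 and lies in a six-membered ring fused to a pyrrole, whose nitrogen bears a naphthoyl group. What happens here is a transfer of two hydrogens, one from ruthenium and one from nitrogen, to a carbonyl group. In the drawing C4-H1 and O3-H6 form, and Ru1-H1 and N6-H6 break. The source of both energies and geometries is OrbMol v2, which is a neural network potential. The two molecules make up a single complex at the start and at the end. The aromatic ring on C4 faces the ring ligand of Ru1, and the opposite arrangement was not computed.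

The forecaster had the structures, the type of step, the method and a remark on the start, and no number. The forecaster pictured the hydride and the nitrogen proton moving to the carbonyl in one concerted but uneven step through a six-membered ring of Ru1, H1, C4, O3, H6 and N6, with the hydride leading, O3 already held by a strong hydrogen bond to H6, and the proton finishing just afterwards. It reasoned that the pyrrole ring would normally weaken the ketone as an electrophile, yet the acyl group on the pyrrole nitrogen withdrew electron density from that ring and left C4 reasonably receptive. It judged the hydride a strong donor, thanks to the electron-rich alkoxide on the metal. It expected a stabilising edge-to-face contact between a ring hydrogen and the pi system of the cymene, with only mild crowding from the methyl on N6, but it had the contact backwards, since with such catalysts a cymene hydrogen points at the pi system of the ketone's aromatic ring. Because the start was a pre-associated complex, it expected a modest barrier. It reasoned that the product side lost the ketone's conjugation and gained an unsaturated metal centre, a cost partly repaid by donation from the alkoxide and amide into the metal and by a hydrogen bond from the new hydroxyl to N6, and it expected a slightly uphill step. At the saddle point it expected the metal-hydride bond to be only moderately stretched and the new carbon-hydrogen contact to be still long.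

Now for the calculation. OrbMol v2 imitates ωB97M-V/def2-TZVPD; a small network trained at this level on like steps corrected its electronic energies. Electronic energies hold no zero-point energy, and a hydrogen moves in this step. Barriers are counted from the starting minimum, as gas-phase electronic energy. The step climbs over a 19.1 kcal/mol barrier. A single arrangement and conformer of the partners was followed, and a lower one is not ruled out. The guess for the barrier, 8.0 kcal/mol, was 11.1 kcal/mol too low. The second minimum sits 7.0 kcal/mol above the first, and on end minus start the forecaster named 3.0 kcal/mol, which is 4.0 kcal/mol too low. The profile also holds a barrier of 12.1 kcal/mol for the way back.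

At the transition state the hydride lies nearer to carbon than to the metal but still bridges both, and the proton is on the move. At the top of the barrier C4-H1 reads 1.22 Å. On C4-H1 at the saddle the forecaster gave 1.58 Å, which is 0.36 Å too long. At the top of the barrier Ru1-H1 reads 1.99 Å. On Ru1-H1 at the saddle the forecaster offered 1.75 Å, which is 0.24 Å too short. At the top of the barrier O3-H6 reads 1.38 Å, and N6-H6 is 1.14 Å at the top of the barrier. O3-C4 is 1.33 Å at the top of the barrier, and at the top of the barrier Ru1-N6 is 2.12 Å. The angle Ru1-H1-C4 is 151° at the top of the barrier, and the angle N6-H6-O3 measures 173° at the top of the barrier. No bond lengths are given for the start and the end, as too few were checked. The path runs through to the alcohol, and it is less sure that no ion pair, with the hydride alone moved, lies on the way behind a saddle point of its own.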